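Start with the groups on the drawing. The starting material is `CS[C:3](=[S:4])[O:7][CH2:6][CH2:8]C(N)=O`. C3 carries a sulfur with a methyl group on it, the thiocarbonyl sulfur S4 and the oxygen O7. O7 is joined to the methylene carbon C6, C6 is joined to C8, and C8 holds the amide group and the hydrogen H8.

As drawn, the step runs `CS[C:3](=[S:4])[O:7][CH2:6][CH2:8]C(N)=O>>CS[C:3]([SH:4])=[O:7].NC(=O)[CH:8]=[CH2:6]`. As drawn, from left to right, this step is a Chugaev elimination. Reading across the arrow, H8 moves from C8 to S4: H8-S4 forms, while H8-C8 and C6-O7 break. C8-C6 rises to a double bond, O7-C3 rises to a double bond, and C3-S4 drops to a single bond. At the transition state, the reacting atoms form a ring of six atoms.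

A chemist planning this step wants one figure: how high is the barrier? But which kind of energy does that figure use, and from which point is it counted?

Barriers are counted from the reactant at its lowest located minimum; unless something else is named they are given in electronic energy, in the gas phase, at ωB97M-V/def2-TZVP//B3LYP-D3(BJ)/def2-SVP. On that footing, the calculation arrives at a barrier of 42.8 kcal/mol in electronic energy above the reactant at its lowest located minimum at ωB97M-V/def2-TZVP//B3LYP-D3(BJ)/def2-SVP in the gas phase.

What happens once the vibrations enter the count? With zero-point energy included, the step has a barrier of 37.9 kcal/mol in electronic energy with zero-point energy above the reactant at its lowest located minimum at ωB97M-V/def2-TZVP//B3LYP-D3(BJ)/def2-SVP in the gas phase. As enthalpy, the figure is a barrier of 37.9 kcal/mol in enthalpy above the reactant at its lowest located minimum at ωB97M-V/def2-TZVP//B3LYP-D3(BJ)/def2-SVP in the gas phase. Free energy brings a barrier of 37.8 kcal/mol in free energy (harmonic, 1 atm) above the reactant at its lowest located minimum at ωB97M-V/def2-TZVP//B3LYP-D3(BJ)/def2-SVP in the gas phase. At the cheaper level, going from electronic energy to free energy (harmonic, 1 atm) at B3LYP-D3(BJ)/def2-SVP in the gas phase lowers the barrier, counted from the reactant at its lowest located minimum, by 5.0 kcal/mol.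

Soft vibrations can be handled another way. In the treatment of low modes after Grimme, each vibration's entropy lies between that of a harmonic oscillator and that of a free rotor, the softer the vibration, the closer to the rotor, while zero-point energy and enthalpy stay harmonic. That treatment brings a barrier of 37.8 kcal/mol in free energy (low modes after Grimme, 1 atm) above the reactant at its lowest located minimum at ωB97M-V/def2-TZVP//B3LYP-D3(BJ)/def2-SVP in the gas phase.

What does the standard state do? The harmonic treatment then comes to a barrier of 37.8 kcal/mol in free energy (harmonic, 1 M) above the reactant at its lowest located minimum at ωB97M-V/def2-TZVP//B3LYP-D3(BJ)/def2-SVP in the gas phase. The treatment after Grimme comes to a barrier of 37.8 kcal/mol in free energy (low modes after Grimme, 1 M) above the reactant at its lowest located minimum at ωB97M-V/def2-TZVP//B3LYP-D3(BJ)/def2-SVP in the gas phase.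

From where else can the count start? The minimum at the reactant end of the path is a starting point of its own, and from there the calculation has a barrier of 42.8 kcal/mol in electronic energy above the minimum at the reactant end of the path at ωB97M-V/def2-TZVP//B3LYP-D3(BJ)/def2-SVP in the gas phase.

Where does the step lead? It ends at `CSC(=O)S` and `C=CC(N)=O`. The step has a reaction energy in electronic energy between the minima at the two ends of the path at ωB97M-V/def2-TZVP//B3LYP-D3(BJ)/def2-SVP in the gas phase that comes to 6.8 kcal/mol. The cheaper level has a reaction energy in electronic energy between the minima at the two ends of the path at B3LYP-D3(BJ)/def2-SVP in the gas phase that comes to 4.5 kcal/mol.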